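The bonds to be made and broken stand in `Cc1[c:9]([O-:8])c(cc(/C=C/c2ccc(cc2)OCCCN2CCCC2)o1)=O.C[CH2:6][Br:5]>>c1(/C=C/c2ccc(OCCCN3CCCC3)cc2)oc(C)[c:9]([O:8][CH2:6]C)c(=O)c1.[Br-:5]`: O8-C6 forms and C6-Br5 breaks. What happens here is an SN2 attack on an alkyl halide by an aryloxide. Both changes meet at C6, a methylene carbon of the bromoethane that bears a methyl group and Br5. O8 carries the formal negative charge of the substrate and sits on C9. C9 is a ring carbon, flanked by the ring carbonyl carbon and by the ring carbon that bears a methyl group. The long arm of the substrate, which ends in a saturated nitrogen ring, stands on another ring carbon, and none of its bonds is drawn as changing.

What does the saddle point look like around C6, and how long are the two bonds there? The calculation gives a C6-Br5 length of 1.99 Å at the reactant end. The saddle point shows 2.09 Å for O8-C6 and 2.43 Å for C6-Br5 in the transition state. Opposite these stands O8-C6 measuring 1.43 Å at the product end of the path.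

Here charges and Wiberg bond orders are those of GFN2-xTB. What do these distances amount to as bonds? The transition state carries a bond order of 0.27 for O8-C6 in the transition structure and a bond order of 0.54 for C6-Br5. The bond that joins O8 to the ring is drawn on both sides of the step, and the computation shows a bond order of 1.32 for C9-O8.

Which partner gives charge, and which receives it? The substrate has given up charge at the saddle point, and the bromoethane has taken up charge at the transition state.

How high, then, is the saddle point? The energies and geometries come from the neural network potential OrbMol v2. Throughout, the zero is the complex of the two partners, in gas-phase electronic energy, save where noted. In the calculation, this step has a 12.2 kcal/mol barrier. The path was followed from a single initial conformer. The potential imitates ωB97M-V with def2-TZVPD.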